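Both paths start from the same small molecule, `C[CH:10]1[C:9](=[O:4])[NH:7]1`. As drawn it is a three-membered ring of N7, C9 and C10, with O4 as a carbonyl oxygen on C9, a methyl group on C10 and a hydrogen on N7. Both paths open this ring, and on both C10-C9 breaks. What a chemist wants to know is what else has to go with it, and the drawings already say that.

Path 1 is `C[CH:10]1[C:9](=[O:4])[NH:7]1>>[O+:4]#[C-:9].[H]/[N:7]=[CH:10]\C`. C10-C9 and N7-C9 both break, which frees C9 with its oxygen as carbon monoxide. The two atoms left behind, N7 and C10, stay joined, and C10-N7 rises to a double bond, while in the carbon monoxide C9-O4 rises to a triple bond. Two bonds break on this path, and none forms.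

Path 2 is `O=[C:9]1[NH:7][CH:10]1[CH3:8]>>O=[C:9]=[N:7][CH:10]=[CH2:8].[H][H]`. Here the ring opens at C10-C9 alone, and N7-C9 is kept and rises to a double bond. Two hydrogens have to come away as well: N7-H7 breaks and, on the methyl group, C8-H8 breaks. H7-H8 forms and leaves as a hydrogen molecule, while C10-C8 rises to a double bond. Three bonds break on this path, and one forms.

That leaves plain questions. How far has each bond moved at each transition state? How high is each barrier? Where do the two paths differ once they are set side by side?

Take path 1. At its transition state, three of the four named atoms form a ring, and one changing bond lies outside it. The optimised structure has lengths of 1.51 Å for C10-C9 and 2.05 Å for N7-C9 at the transition state of path 1. The bond orders are of Wiberg's kind, in the IAO basis, at B3LYP-D3(BJ)/def2-SVP. N7-C9 has covered 53% of the way to its product bond order at the transition state of path 1, and C10-C9 has covered -2% of the way to its product bond order.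

Now path 2, where the reacting atoms form a ring of six atoms at the transition state. The computed structure has lengths of 1.22 Å for H7-H8 and 1.33 Å for C8-H8 and 2.27 Å for C10-C9 and 1.39 Å for N7-H7 at the transition state of path 2. For the two heavy-atom partners of the ring opening and the nitrogen hydrogen, C10-C9 has covered 84% of the way to its product bond order, and N7-H7 has covered 53% of the way to its product bond order. Around H8, C8-H8 has covered 37% of the way to its product bond order, and H7-H8 has covered 30% of the way to its product bond order.

Next come the barriers. Barriers are counted from the minimum at the reactant end of the path; unless something else is named they are given in electronic energy, in the gas phase, at ωB97M-V/def2-TZVP//B3LYP-D3(BJ)/def2-SVP. In the calculation, from path 1 to path 2 the barrier in electronic energy above the minimum at the reactant end of the path at ωB97M-V/def2-TZVP//B3LYP-D3(BJ)/def2-SVP in the gas phase goes up by 39.0 kcal/mol, from 37.1 kcal/mol to 76.1 kcal/mol. Path 1 is favoured over path 2, of the paths computed.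

What about the products of each path? The reaction energy in electronic energy between the minima at the two ends of the path at ωB97M-V/def2-TZVP//B3LYP-D3(BJ)/def2-SVP in the gas phase on path 1, -13.8 kcal/mol, is lower than that on path 2, 3.3 kcal/mol.

Where does each transition state stand along its own path? The transition state of path 1 is early, and the transition state of path 2 is central.

Which bonds have moved the most on each path? At the transition state of path 1, C10-C9 is less advanced than N7-C9. At the transition state of path 2, N7-H7 is less advanced than C10-C9, and N7-H7 is further along than C8-H8 at the transition state of path 2. N7-H7 is further along than H7-H8 at the transition state of path 2.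

Another reading of the two barriers comes from the calculation. Path 1 has a barrier of 38.0 kcal/mol in electronic energy above the minimum at the reactant end of the path at B3LYP-D3(BJ)/def2-SVP in the gas phase on path 1. Path 2 has a barrier of 67.8 kcal/mol in electronic energy above the minimum at the reactant end of the path at B3LYP-D3(BJ)/def2-SVP in the gas phase on path 2.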